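How high is the barrier of the step `[CH:6]#[N+:4][S-:9].C=CC(=O)[CH:5]=[CH2:1]>>C=CC(=O)[C@@H:5]1[S:9][N:4]=[CH:6][CH2:1]1`, and how far have its bonds come at the transition state?

The forecaster saw only the structures, the bonds that change, the level, the medium and what was asked; it saw no number of the calculation. The step drawn here, read from left to right, is a 1,3-dipolar cycloaddition of a nitrile sulfide to an alkene. Partner A is `[CH:6]#[N+:4][S-:9]`, which bears N4, C6 and S9, and partner B is `C=CC(=O)[CH:5]=[CH2:1]`, which bears C1 and C5.

The drawn structures settle the bookkeeping. In partner A the chain runs from C6 through N4 to S9, and C6 and S9 are its two ends. Partner B carries two vinyl groups on its carbonyl, and C5 and C1 belong to one of them. Two bonds form, C6-C1 and S9-C5, while C6-N4 drops from a triple to a double bond and C1-C5 drops to a single bond. The product holds a five-membered ring, and the second vinyl group remains as drawn.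

The forecaster reasoned that the dipole would be a reactive one. It expected the free-energy cost to come mainly from bringing two molecules together and losing their translational and rotational freedom. The forecaster thought that the s-cis path would keep the reacting vinyl group conjugated with the carbonyl, and that twisting would add nothing to the barrier. For the geometry, the forecaster reasoned that the large sulfur atom would form long bonds. S9-C5 should therefore stand at a greater distance than C6-C1 at the transition state. It expected both forming bonds to remain distant from their final lengths, so the transition state should be early.

Now to the calculation: what follows is free energy (low modes after Grimme, 1 atm) at ωB97M-V/def2-TZVP on geometries from B3LYP-D3(BJ)/def2-SVP in the gas phase wherever nothing else is named, with each barrier counted from the separated molecules. The step has a 15.7 kcal/mol barrier in free energy (low modes after Grimme, 1 atm) above the separated molecules at ωB97M-V/def2-TZVP//B3LYP-D3(BJ)/def2-SVP in the gas phase. The blind forecast of 19.0 kcal/mol for the barrier in free energy (low modes after Grimme, 1 atm) above the separated molecules at ωB97M-V/def2-TZVP//B3LYP-D3(BJ)/def2-SVP in the gas phase came out 3.3 kcal/mol too high. For the whole step, the calculation gives a reaction energy in free energy (low modes after Grimme, 1 atm) between the separate, relaxed molecules of the two sides at ωB97M-V/def2-TZVP//B3LYP-D3(BJ)/def2-SVP in the gas phase that comes to -38.3 kcal/mol.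

Next comes the change of shape in each partner: the electronic distortion energy of partner B at B3LYP-D3(BJ)/def2-SVP in the gas phase, 2.3 kcal/mol, is smaller than that of partner A, 9.3 kcal/mol. Beside these stands an electronic interaction energy of -12.9 kcal/mol between the two distorted partners at the transition state at B3LYP-D3(BJ)/def2-SVP in the gas phase.

The geometry of the new carbon-carbon bond comes next. The path arrives at a C6-C1 distance of 1.51 Å at the product end of the path, and the saddle point has a C6-C1 distance of 2.25 Å at the transition state. The forecast of 2.20 Å for C6-C1 came out 0.05 Å too short, which counts as a hit. On the sulfur side, the product structure has an S9-C5 distance of 1.88 Å at the product end of the path, and the optimised saddle point has an S9-C5 distance of 2.92 Å at the transition state. The forecast of 2.55 Å for S9-C5 came out 0.37 Å too short.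

The electronic structure at the saddle point answers the second half of the question. Charges are IAO charges and bond orders are Wiberg bond orders in the IAO basis, at B3LYP-D3(BJ)/def2-SVP. Turning to charge, partner A has given up 0.07 e of charge at the transition state, and partner B has taken up 0.07 e of charge at the transition state. The sulfur atom carries -0.09 e on S9 at the reactant end of the path and then 0.05 e on S9 at the transition state. The terminal vinyl carbon carries -0.23 e on C1 at the reactant end of the path and then -0.26 e on C1 at the transition state.

For the bonds that are being made, the calculation has C6-C1 with a bond order of 0.26 and S9-C5 with a bond order of 0.16. The bonds of the old framework stand beside them, with C6-N4 with a bond order of 2.25 and C1-C5 with a bond order of 1.65. Along the path the bonds change in one stage, and the saddle point has a synchronicity of 0.79 at the transition state. In terms of progress, C6-C1 stands at 26% of its change in bond order at the transition state. For the sulfur-carbon bond, S9-C5 stands at 17% of its change in bond order. Over the pair, the two forming bonds have made 22% of their change in bond order on average. The blind forecast that the transition state would be early holds: the saddle point is early.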